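What does "the barrier" mean for this step, when one saddle point seems to carry several numbers?

Look first at what sits on the reacting atoms in the drawing: `[CH2:4]=[CH:9][CH:1]=[CH2:8].Clc1ccccc1[CH:7]=[O:6]>>Clc1ccccc1[C@H:7]1[CH2:4][CH:9]=[CH:1][CH2:8][O:6]1`. C7 is the aldehyde carbon, and it bears a hydrogen and a benzene ring. A chlorine sits on the ring carbon next to the one bonded to C7. O6 is the aldehyde oxygen, doubly bonded to C7. C4 and C8 are the methylene ends of the four-carbon chain, while C9 and C1 are its inner carbons, each bearing one hydrogen. As drawn, C4-C7 and C8-O6 form, so a six-membered ring closes. C7-O6 drops to a single bond, C9-C1 rises to a double bond, and C4-C9 and C1-C8 drop to single bonds. At the transition state the reacting atoms form a ring of six atoms, in an exo shape.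

The step drawn here, read from left to right, is a hetero-Diels-Alder reaction of a diene with a heterodienophile.

The forecaster reasoned that a carbonyl group would be a poorer partner than an alkene because its pi bond was strong. It argued that the conjugation of the carbonyl with the ring would be lost in the product, and that this loss would raise the barrier. Two sigma bonds replacing two pi bonds should release energy, but the release should be smaller than in an all-carbon case.

Before any energy, one convention: unless something else is named, barriers are counted from the separated molecules and given in electronic energy, in the gas phase, at ωB97M-V/def2-TZVP//B3LYP-D3(BJ)/def2-SVP. The calculation gives a 25.3 kcal/mol barrier at ωB97M-V/def2-TZVP//B3LYP-D3(BJ)/def2-SVP in the gas phase, in electronic energy, above the separated molecules. The blind forecast of 27.0 kcal/mol for the barrier in electronic energy above the separated molecules at ωB97M-V/def2-TZVP//B3LYP-D3(BJ)/def2-SVP in the gas phase proved 1.7 kcal/mol too high, which counts as a hit.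

Where does the count start? A second starting point yields a 27.3 kcal/mol barrier at ωB97M-V/def2-TZVP//B3LYP-D3(BJ)/def2-SVP in the gas phase, in electronic energy, above the complex of the two partners. Counted from the complex of the two partners the barrier in electronic energy at B3LYP-D3(BJ)/def2-SVP in the gas phase is 3.5 kcal/mol higher than counted from the separated molecules. The depth of the complex is no sharp number here: in a double-zeta basis close partners borrow each other's basis functions, and that lowers both the complex and the transition state by a few kcal/mol against the separated molecules.

Now keep the structures and change the method. On the geometries optimised at B3LYP-D3(BJ)/def2-SVP, the saddle point's and those of the minima on both sides, the barrier in electronic energy above the separated molecules in the gas phase comes to 19.8 kcal/mol at B3LYP-D3(BJ)/def2-SVP, 23.3 kcal/mol at B3LYP-D3(BJ)/def2-TZVP, 21.4 kcal/mol at M06-2X/6-31G(d), 25.6 kcal/mol at ωB97X-D/6-311+G(d,p) and 25.3 kcal/mol at ωB97M-V/def2-TZVP. Each shift can then be read on its own. With B3LYP-D3(BJ)/def2-SVP as the reference, B3LYP-D3(BJ)/def2-TZVP//B3LYP-D3(BJ)/def2-SVP gives a barrier, counted from the separated molecules, that is 3.5 kcal/mol higher, in electronic energy in the gas phase. Next in line, with B3LYP-D3(BJ)/def2-SVP as the reference, M06-2X/6-31G(d)//B3LYP-D3(BJ)/def2-SVP gives a barrier, counted from the separated molecules, that is 1.6 kcal/mol higher, in electronic energy in the gas phase. Lastly, with B3LYP-D3(BJ)/def2-SVP as the reference, ωB97X-D/6-311+G(d,p)//B3LYP-D3(BJ)/def2-SVP gives a barrier, counted from the separated molecules, that is 5.8 kcal/mol higher, in electronic energy in the gas phase.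

Swapping the medium comes at the end, with acetonitrile ahead of toluene. At B3LYP-D3(BJ)/def2-SVP, in electronic energy, a conductor-like polarizable continuum model of acetonitrile in place of the gas phase moves the barrier, counted from the separated molecules, by 1.0 kcal/mol: the two values count as about the same. Then, at B3LYP-D3(BJ)/def2-SVP, in electronic energy, the SMD (solvation model based on density) continuum model of acetonitrile in place of the gas phase moves the barrier, counted from the separated molecules, by 0.4 kcal/mol: the two values count as about the same. Turning to toluene, at B3LYP-D3(BJ)/def2-SVP, in electronic energy, a conductor-like polarizable continuum model of toluene in place of the gas phase moves the barrier, counted from the separated molecules, by 0.6 kcal/mol: the two values count as about the same. And finally, at B3LYP-D3(BJ)/def2-SVP, in electronic energy, the SMD (solvation model based on density) continuum model of toluene in place of the gas phase moves the barrier, counted from the separated molecules, by 0.6 kcal/mol: the two values count as about the same.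

That leaves the question of where the step leads. The path ends with a -24.4 kcal/mol reaction energy at ωB97M-V/def2-TZVP//B3LYP-D3(BJ)/def2-SVP in the gas phase, in electronic energy, between the minima at the two ends of the path. The same path shows a -21.2 kcal/mol reaction energy at B3LYP-D3(BJ)/def2-SVP in the gas phase, in electronic energy, between the minima at the two ends of the path. The step has a -26.5 kcal/mol reaction energy at ωB97M-V/def2-TZVP//B3LYP-D3(BJ)/def2-SVP in the gas phase, in electronic energy, between the separate, relaxed molecules of the two sides. The blind forecast of -23.0 kcal/mol for the reaction energy in electronic energy between the separate, relaxed molecules of the two sides at ωB97M-V/def2-TZVP//B3LYP-D3(BJ)/def2-SVP in the gas phase proved 3.5 kcal/mol too high.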